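In `Fc1ccc([C:7]#[N+:6][CH2-:2])cc1.C[C:5]#[C:9]CC#N>>C[C:5]1=[C:9](CC#N)[CH2:2][N:6]=[C:7]1c1ccc(F)cc1`, the fluorophenyl ring sits on C7 of the left-hand molecule, and C7 is joined through N6 to the methylene carbon C2. In the right-hand molecule, a methyl group sits on C5 and a cyanomethyl group sits on C9. The bonds C7-C5 and C2-C9 form. The drawing shows C5-C9 and N6-C7 as triple bonds on the left and as double bonds on the right. The product as drawn contains a five-membered ring with one nitrogen.

As drawn, from left to right, this step is a 1,3-dipolar cycloaddition of a nitrile ylide to an alkyne.

The forecaster reasoned that the barrier would depend mainly on how well the alkyne accepts electron density. The forecaster thought that the cyano group would act only inductively from its place one methylene away from C9. It judged the methyl group on C5 to be mildly donating. It thought that the fluorophenyl ring would offer some stabilisation of developing charge. It judged the dipole to be very reactive and the linear alkyne to be open to attack. The forecaster reasoned that the reaction should be strongly downhill because new carbon-carbon single bonds would replace weaker pi interactions. It expected the charges of the dipole to be neutralised and the product to gain conjugation between the imine and the aryl ring.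

How high is the climb to the saddle point? Unless something else is named, barriers are counted from the separated molecules and given in electronic energy, in the gas phase, at ωB97M-V/def2-TZVP//B3LYP-D3(BJ)/def2-SVP. The calculation places the saddle point at a barrier of 9.6 kcal/mol above the separated molecules, in electronic energy at ωB97M-V/def2-TZVP//B3LYP-D3(BJ)/def2-SVP in the gas phase. The blind forecast of 10.0 kcal/mol for the barrier in electronic energy above the separated molecules at ωB97M-V/def2-TZVP//B3LYP-D3(BJ)/def2-SVP in the gas phase turned out 0.4 kcal/mol too high, which counts as a hit.

Zero-point energy is the vibrational energy that a molecule retains even at absolute zero. With that term included, the climb comes out as a barrier of 10.7 kcal/mol above the separated molecules, in electronic energy with zero-point energy at ωB97M-V/def2-TZVP//B3LYP-D3(BJ)/def2-SVP in the gas phase. Passing to enthalpy, the calculation arrives at a barrier of 10.3 kcal/mol above the separated molecules, in enthalpy at ωB97M-V/def2-TZVP//B3LYP-D3(BJ)/def2-SVP in the gas phase. Free energy then enters with a barrier of 23.6 kcal/mol above the separated molecules, in free energy (harmonic, 1 atm) at ωB97M-V/def2-TZVP//B3LYP-D3(BJ)/def2-SVP in the gas phase. The treatment of the low modes comes next, with a barrier of 24.5 kcal/mol above the separated molecules, in free energy (low modes after Grimme, 1 atm) at ωB97M-V/def2-TZVP//B3LYP-D3(BJ)/def2-SVP in the gas phase. With the standard state changed, the two free energies appear as a barrier of 21.7 kcal/mol above the separated molecules, in free energy (harmonic, 1 M) at ωB97M-V/def2-TZVP//B3LYP-D3(BJ)/def2-SVP in the gas phase and a barrier of 22.6 kcal/mol above the separated molecules, in free energy (low modes after Grimme, 1 M) at ωB97M-V/def2-TZVP//B3LYP-D3(BJ)/def2-SVP in the gas phase.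

The same structures also serve for other levels of theory. Keeping the structures of the saddle point and of the minima on both sides as B3LYP-D3(BJ)/def2-SVP gave them, the barrier in electronic energy above the separated molecules in the gas phase is 6.6 kcal/mol at B3LYP-D3(BJ)/def2-SVP, 8.3 kcal/mol at B3LYP-D3(BJ)/def2-TZVP, 7.3 kcal/mol at PBE0-D3(BJ)/def2-TZVP, 10.7 kcal/mol at ωB97X-D/def2-TZVP and 9.6 kcal/mol at ωB97M-V/def2-TZVP. With the functional kept, in electronic energy in the gas phase, the change from B3LYP-D3(BJ)/def2-SVP to B3LYP-D3(BJ)/def2-TZVP//B3LYP-D3(BJ)/def2-SVP raises the barrier, counted from the separated molecules, by 1.7 kcal/mol. With a different functional, in electronic energy in the gas phase, the change from B3LYP-D3(BJ)/def2-SVP to PBE0-D3(BJ)/def2-TZVP//B3LYP-D3(BJ)/def2-SVP moves the barrier, counted from the separated molecules, by 0.7 kcal/mol: the two values count as about the same. A third functional offers one more contrast: in electronic energy in the gas phase, the change from B3LYP-D3(BJ)/def2-SVP to ωB97X-D/def2-TZVP//B3LYP-D3(BJ)/def2-SVP raises the barrier, counted from the separated molecules, by 4.1 kcal/mol.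

The step ends with a reaction energy of -83.6 kcal/mol between the minima at the two ends of the path, in electronic energy at B3LYP-D3(BJ)/def2-SVP in the gas phase. The calculation also yields a reaction energy of -88.7 kcal/mol between the minima at the two ends of the path, in electronic energy at ωB97M-V/def2-TZVP//B3LYP-D3(BJ)/def2-SVP in the gas phase. The two sides show a reaction energy of -94.2 kcal/mol between the separate, relaxed molecules of the two sides, in electronic energy at ωB97M-V/def2-TZVP//B3LYP-D3(BJ)/def2-SVP in the gas phase. The blind forecast of -70.0 kcal/mol for the reaction energy in electronic energy between the separate, relaxed molecules of the two sides at ωB97M-V/def2-TZVP//B3LYP-D3(BJ)/def2-SVP in the gas phase turned out 24.2 kcal/mol too high.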